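`N#CC[CH:2]=[CH2:7].Clc1ccc([C:6](=[O:9])[O:4][OH:8])cc1`

C2 of the alkene carries a methylene group, and that methylene bears the cyano group; C7 is the bare methylene end of the double bond. In the peracid, O8 holds H8 and is joined to O4, while O4 is joined to C6, which also carries the carbonyl oxygen O9 and the ring with its chlorine. The step is drawn as `N#CC[CH:2]=[CH2:7].Clc1ccc([C:6](=[O:9])[O:4][OH:8])cc1>>N#CC[C@H:2]1[CH2:7][O:8]1.Clc1ccc([C:6]([OH:9])=[O:4])cc1`. The step drawn here, read from left to right, is an epoxidation of an alkene by a peracid (the Prilezhaev reaction). C7-O8, C2-O8 and H8-O9 form, while O8-H8 and O8-O4 break.

What would one expect from these structures? From the structures alone, the forecaster reasoned that the cyano group should draw electron density from the double bond even through the methylene. It expected this to raise the barrier above that of a plain terminal alkene. It argued that positive charge should gather on C2 as the more substituted carbon. The bond to C7 would then form earlier than the bond to C2. The forecaster pictured a central transition state with O8-O4 stretched and H8 still on O8. The transfer of H8 to O9 was thought to come after the saddle point with no intermediate. The forecaster concluded that the path would run in one stage.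

Now to the calculation: unless the sentence names something else, read every energy as electronic energy at B3LYP-D3(BJ)/def2-SVP in the gas phase and every barrier as measured from the complex of the two partners. Charges are IAO charges and bond orders are Wiberg bond orders in the IAO basis. Where do C7, C2, H8 and O4 stand around O8 on the climb? The point at 27% of the stretch of the path in which the bonds change has an electronic energy at B3LYP-D3(BJ)/def2-SVP in the gas phase of 18.4 kcal/mol above the complex of the two partners, with 2.27 Å for C7-O8 (bond order 0.17), 2.15 Å for C2-O8 (0.18), 1.61 Å for H8-O9 (0.15), 1.00 Å for O8-H8 (0.71), 1.68 Å for O8-O4 (0.72).

Where does the transition state lie? The transition state is reached at 44% of the stretch of the path in which the bonds change. The blind forecast that the transition state would be central does not hold: the several forming and breaking bonds have made 30% of their change in bond order at the transition state, on average: by that measure (under 40% early, over 60% late) it is early; where it lies on the way, in per cent of the stretch, is another measure.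

How high does the saddle point stand? The calculation gives a 29.7 kcal/mol barrier at ωB97M-V/def2-TZVP//B3LYP-D3(BJ)/def2-SVP in the gas phase, in electronic energy, above the complex of the two partners, and a 21.2 kcal/mol barrier at B3LYP-D3(BJ)/def2-SVP in the gas phase, in electronic energy, above the complex of the two partners. The blind forecast of 17.0 kcal/mol for the barrier in electronic energy above the complex of the two partners at B3LYP-D3(BJ)/def2-SVP in the gas phase turned out 4.2 kcal/mol too low.

Do the bonds change together or one after the other? Along the path O8-O4 changes before O8-H8. O8-O4 has made half of its change by 46% of the stretch of the path in which the bonds change, and O8-H8 has made half of its change by 79% of that stretch. Along the path H8-O9 and O8-H8 change together. At the two carbons, C7-O8 has made half of its change by 58% of the stretch of the path in which the bonds change, and C2-O8 has made half of its change by 54% of that stretch. On that pair of bonds, the blind forecast that C7-O8 would change before C2-O8 along the path stays open: the calculation does not settle it.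

How many stages does the path have? The forecast that the path would run in one stage holds: the path has a single stage.

Where do H8 and O4 stand at the close of the stretch? The point at 98% of the stretch of the path in which the bonds change has an electronic energy at B3LYP-D3(BJ)/def2-SVP in the gas phase of 26.2 kcal/mol below the complex of the two partners, with 1.64 Å for C7-O8 (bond order 0.86), 1.53 Å for C2-O8 (0.88), 1.00 Å for H8-O9 (0.69), 1.57 Å for O8-H8 (0.17), 2.28 Å for O8-O4 (0.03). The path goes on beyond the point at 98% of that stretch: the energy there is still 29.3 kcal/mol above the minimum at the product end of the path. The step comes with a reaction energy of -55.5 kcal/mol at B3LYP-D3(BJ)/def2-SVP in the gas phase, in electronic energy, between the minima at the two ends of the path.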